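In `CS[C:7](=[S:9])[O:6][c:1]1ccccc1Cl>>CS[C:7]([S:9][c:1]1ccccc1Cl)=[O:6]` the bond C1-S9 has to be made and the bond C1-O6 has to be broken. The ring carbon C1 starts out on oxygen and ends up on sulfur. C7 keeps its methylsulfanyl group on both sides, and the chlorine stays on the ring carbon next to C1.

The step drawn here, read from left to right, is a 1,3 shift of an aryl group from oxygen to sulfur in O-aryl thiono compounds.

What happens at C7, the atom between the two ends of the shift? O6-C7 rises to a double bond, and C7-S9 drops to a single bond. The carbon-sulfur double bond of the left side has given way to the carbon-oxygen double bond of the right side, and C1 has moved across the three atoms O6, C7 and S9.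

Four questions remain open. How high is the saddle point between these two structures? From which starting point is that height counted? How far does the number move when the same structures are taken to other levels of theory? And where does the step lead in energy?

The height comes first, and the energies need a common footing: energies are given in electronic energy at ωB97M-V/def2-TZVP//B3LYP-D3(BJ)/def2-SVP in the gas phase and a barrier is counted from the reactant at its lowest located minimum, unless something else is named. The step has to pass a barrier of 41.5 kcal/mol at ωB97M-V/def2-TZVP//B3LYP-D3(BJ)/def2-SVP in the gas phase, in electronic energy, above the reactant at its lowest located minimum.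

The second question concerns the zero. The reactant at its lowest located minimum has served so far. The minimum at the reactant end of the path is a starting point of its own, the structure reached by walking from the saddle point towards the reactant. Here the calculation arrives at a barrier of 41.5 kcal/mol at ωB97M-V/def2-TZVP//B3LYP-D3(BJ)/def2-SVP in the gas phase, in electronic energy, above the minimum at the reactant end of the path.

The third question keeps the structures and changes the method of the energy. Level after level on the same structures (the saddle point and the minima on both sides, from B3LYP-D3(BJ)/def2-SVP), the barrier in electronic energy above the reactant at its lowest located minimum in the gas phase reads 40.5 kcal/mol at B3LYP-D3(BJ)/def2-SVP, 39.6 kcal/mol at B3LYP/6-31G(d), 41.1 kcal/mol at PBE0-D3(BJ)/def2-SVP, 44.4 kcal/mol at ωB97X-D/def2-SVP and 41.5 kcal/mol at ωB97M-V/def2-TZVP.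

How far does each of these stand from the reference that supplied the geometries? With B3LYP-D3(BJ)/def2-SVP as the reference, B3LYP/6-31G(d)//B3LYP-D3(BJ)/def2-SVP moves the barrier, counted from the reactant at its lowest located minimum, by no more than 0.9 kcal/mol, in electronic energy in the gas phase: the two values count as about the same. Next in the row, with B3LYP-D3(BJ)/def2-SVP as the reference, PBE0-D3(BJ)/def2-SVP//B3LYP-D3(BJ)/def2-SVP moves the barrier, counted from the reactant at its lowest located minimum, by no more than 0.6 kcal/mol, in electronic energy in the gas phase: the two values count as about the same. Last, with B3LYP-D3(BJ)/def2-SVP as the reference, ωB97X-D/def2-SVP//B3LYP-D3(BJ)/def2-SVP gives a barrier, counted from the reactant at its lowest located minimum, that is 3.9 kcal/mol higher, in electronic energy in the gas phase.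

The remaining question takes the path to its far end, the product `CS[C:7](=[O:6])[S:9][c:1]1ccccc1Cl`, with the ring now on S9.

The step has a reaction energy of -14.8 kcal/mol at ωB97M-V/def2-TZVP//B3LYP-D3(BJ)/def2-SVP in the gas phase, in electronic energy, between the minima at the two ends of the path. The same two minima show a reaction energy of -12.9 kcal/mol at B3LYP-D3(BJ)/def2-SVP in the gas phase, in electronic energy, between the minima at the two ends of the path.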